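`C[c:8]1[cH:7][c:9](O)[c:3](N)[nH:4]1`

One bond has to be made in this step, C3-C8, and as drawn no bond is broken. The starting molecule is `C[c:8]1[cH:7][c:9](O)[c:3](N)[nH:4]1`, a five-membered ring in which the nitrogen N4 joins C3 and C8. C8 bears the methyl group, C3 bears the amino group, C9 bears the hydroxyl group, and C7 lies between C8 and C9 with its one hydrogen.

What does the new bond do to the ring? C3 and C8 are both neighbours of N4. A link across them leaves two rings that share the new bond. One holds N4, C3 and C8, a three-membered ring. The other holds C3, C9, C7 and C8, a four-membered ring. The product is `C[C@:8]12[CH:7]=[C:9](O)[C@@:3]1(N)[NH:4]2`.

What happens to the remaining ring bonds? In the product C3 and C8 are both carbons with four single bonds. The only double bond left in the drawing is C9-C7, which rises to a double bond. C3-C9 drops to a single bond, and so does C8-C7.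

That leaves the questions which the drawings do not settle. How high is the energy along the way from one structure to the other? Where on the path does the transition state lie? How far apart are C3 and C8 at the points that matter, and how much of a bond is there between them?

Two conventions are needed to follow the path. For the energies, barriers are counted from the minimum at the reactant end of the path; unless something else is named they are given in electronic energy, in the gas phase, at B3LYP-D3(BJ)/def2-SVP. For the bonding, bond orders are Wiberg bond orders in the IAO basis and charges are IAO charges.

The place to begin is the reactant end of the stretch, and the thing to look at there is the gap between the two carbons on either side of N4. The calculation finds that at 2% of the stretch of the path in which the bonds change the electronic energy at B3LYP-D3(BJ)/def2-SVP in the gas phase is 94.8 kcal/mol above the minimum at the reactant end of the path, with C3-C8 at 2.15 Å (bond order 0.18).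

Does the path pass through more than one stage on its way across? In the calculation, the path has a single stage.

Where is the top? According to the computed path, the transition state comes at 27% of the stretch of the path in which the bonds change. Seen from the bonds themselves, judged by how far the bond changes have come, the transition state is early.

How high is that top? The climb comes out as a 96.3 kcal/mol barrier in electronic energy above the minimum at the reactant end of the path at B3LYP-D3(BJ)/def2-SVP in the gas phase. Energies on the same geometries at the second method give a 95.9 kcal/mol barrier in electronic energy above the minimum at the reactant end of the path at ωB97M-V/def2-TZVP//B3LYP-D3(BJ)/def2-SVP in the gas phase.

How does the new bond stand in relation to the top? The bond orders show that C3-C8 reaches half of its change at 42% of the stretch of the path in which the bonds change.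

What remains is the product side of the stretch. The quantities to watch are again the distance between C3 and C8, the bond order across it, and the energy that the molecule still holds there. On that side of the computed path, at 72% of the stretch of the path in which the bonds change the electronic energy at B3LYP-D3(BJ)/def2-SVP in the gas phase is 88.0 kcal/mol above the minimum at the reactant end of the path, with C3-C8 at 1.71 Å (bond order 0.72).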